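`C[Si](C)(C)C[C:2]1=[CH:6][CH2:5][N:7]=[N:3][C@H:4]1C>>C[Si](C)(C)C/[C:2](=[CH:4]/C)[CH:6]=[CH2:5].[N:3]#[N:7]`

`C[Si](C)(C)O[C:2]1=[CH:6][CH2:5][N:7]=[N:3][C@H:4]1C>>C[Si](C)(C)O/[C:2](=[CH:4]/C)[CH:6]=[CH2:5].[N:3]#[N:7]`

Read from left to right, both reactions drawn here are of one class: each is a retro-Diels-Alder loss of dinitrogen from a 3,6-dihydropyridazine to a diene.

Both the (trimethylsilyl)methyl member and the trimethylsiloxy member start from a six-membered ring that holds two neighbouring nitrogen atoms joined by a double bond, along with one carbon-carbon double bond. Around the ring the atoms run C2, C6, C5, N7, N3, C4 and back to C2. C2 and C6 carry the carbon-carbon double bond, C5 is a methylene, and C4 bears a methyl group and one hydrogen. In each reaction two bonds break, C4-N3 and C5-N7, and the ring opens into two fragments. In the drawing, C2-C6 drops to a single bond, C4-C2 rises to a double bond, C6-C5 rises to a double bond, and N7-N3 rises to a triple bond. The products are dinitrogen, made of N3 and N7, and an open-chain diene with the carbon chain C5, C6, C2, C4, in which C4 still bears the methyl group. The group that differs stands on C2, an atom next to C4, which is one end of the breaking bond C4-N3. In the (trimethylsilyl)methyl member, a methylene carbon links the trimethylsilyl group to C2; in the trimethylsiloxy member, an oxygen atom links it to C2. This group stays on C2 in the diene.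

The barriers are given at B3LYP-D3(BJ)/def2-SVP, in the gas phase, all of them; the zero of both barriers is the reactant at its lowest located minimum; one set of geometries, from B3LYP-D3(BJ)/def2-SVP, serves both kinds of energy, and the harmonic frequencies come from there too; a gap is called only where it is larger than 1.0 kcal/mol; for the free energies every molecule counts as an ideal gas at 1 atm and 298.15 K. In electronic energy the barrier is 13.0 kcal/mol for the (trimethylsilyl)methyl member and 14.6 kcal/mol for the trimethylsiloxy member; the (trimethylsilyl)methyl member's is the lower by 1.6 kcal/mol. In free energy the calculation gives 11.1 kcal/mol for the (trimethylsilyl)methyl member and 13.3 kcal/mol for the trimethylsiloxy member; the gap is 2.2 kcal/mol, and the lower barrier is the (trimethylsilyl)methyl member's. The barriers move by -1.9 kcal/mol for the (trimethylsilyl)methyl member and by -1.3 kcal/mol for the trimethylsiloxy member between electronic energy and free energy; the gap between the two, counted as the trimethylsiloxy member's barrier less the (trimethylsilyl)methyl member's, changes from +1.6 kcal/mol to +2.2 kcal/mol, by 0.6 kcal/mol. Across 315 counted pairs of 253 reactions in this class, a single barrier moves by a median of 1.8 kcal/mol, the gap of a pair by a median of 0.4 kcal/mol, signs left aside; eight of ten gaps stay within 0.7 kcal/mol; the order that is called in electronic energy, in 144 pairs, stands in free energy in 120, is turned round in none and is too close to call in 24; this pair is among those counted. Turning to a further pair of the class, the gap in electronic energy stands for the gap in free energy, give or take 0.7 kcal/mol in eight cases of ten; the barriers themselves move at least twice as far: 1.8 kcal/mol in the median against 0.4 kcal/mol; these numbers are on the change of the kind of energy alone, not on how true the harmonic treatment is. This pair's own move of the gap, 0.6 kcal/mol, lies within the 0.7 kcal/mol that covers eight cases of ten; and the order stands: the lower barrier is the (trimethylsilyl)methyl member's in electronic energy and in free energy.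

How often such an estimate holds was counted on some computed cases of the class; for further cases it may hold less often.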